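`[H]/N=C1/C=C(C)[CH2:6][O:9]1`

A: Start with the bonds. C6-H6a breaks and C6-H6b breaks, both at the same carbon, and H6a-H6b forms as the new bond of a hydrogen molecule. The starting ring is `[H]/N=C1/C=C(C)[CH2:6][O:9]1`. C6 is its methylene carbon, bonded to the ring oxygen O9 on one side and to the methyl-bearing alkene carbon on the other.

B: And what remains once the two hydrogens are gone?

A: The products are `CC1=[C:6]=[O+:9]C([NH-])=C1` and `[H][H]`. As drawn, C6 has no hydrogen any more, O9-C6 rises to a double bond with a positive formal charge on O9, and the exocyclic nitrogen carries the negative one. The bonds from C6 to the methyl-bearing carbon and from the ring CH to the nitrogen-bearing carbon also become double, while the old ring C=C and the exocyclic C=N drop to single bonds.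

B: Both hydrogens leave from one atom. What do the reacting atoms look like at the saddle point?

A: C6, H6b and H6a form a three-membered ring there. O9 stands outside that ring, and so does the changing bond O9-C6.

B: Which conventions go with the energies?

A: In what follows, energies are given in electronic energy at B3LYP-D3(BJ)/def2-SVP in the gas phase, unless something else is named, and a barrier is counted from the minimum at the reactant end of the path. The saddle point and the minima on both sides of it were optimised at that level, and every other level is a single point on those structures.

B: Then two things are open. How high is the barrier at each level? And how much energy does the step cost from end to end?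

A: Barriers come before anything else. For the loss of hydrogen from C6, the barrier in electronic energy above the minimum at the reactant end of the path in the gas phase, always with the saddle point and the minima on both sides as optimised at B3LYP-D3(BJ)/def2-SVP, comes to 88.2 kcal/mol at B3LYP-D3(BJ)/def2-SVP, 88.8 kcal/mol at B3LYP/def2-SVP and 93.5 kcal/mol at ωB97M-V/def2-TZVP.

B: Now the reaction energies, in the same order of levels.

A: The geometry's own level yields an 81.8 kcal/mol reaction energy in electronic energy between the minima at the two ends of the path at B3LYP-D3(BJ)/def2-SVP in the gas phase. The second level in the row has an 81.4 kcal/mol reaction energy in electronic energy between the minima at the two ends of the path at B3LYP/def2-SVP//B3LYP-D3(BJ)/def2-SVP in the gas phase. The third level returns an 80.4 kcal/mol reaction energy in electronic energy between the minima at the two ends of the path at ωB97M-V/def2-TZVP//B3LYP-D3(BJ)/def2-SVP in the gas phase.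

B: How does each single-point barrier stand against the one at the geometry's own level?

A: Level by level again: set against B3LYP-D3(BJ)/def2-SVP, B3LYP/def2-SVP//B3LYP-D3(BJ)/def2-SVP moves the barrier, counted from the minimum at the reactant end of the path, by 0.6 kcal/mol, which counts as about the same, both in electronic energy in the gas phase.

B: And the remaining level?

A: There, set against B3LYP-D3(BJ)/def2-SVP, ωB97M-V/def2-TZVP//B3LYP-D3(BJ)/def2-SVP raises the barrier, counted from the minimum at the reactant end of the path, by 5.2 kcal/mol, both in electronic energy in the gas phase.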